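Look at the two molecules with me, and begin where the forecaster began. The forecaster pictured a swap in a single move, in which an alkyl group and an acyl group would change places between a nitrogen and an oxygen. Before we follow that thought, get the names straight: partner A is `N[O:7][CH:1]=O`, which bears C1 and O7, and partner B is `C=[N:2][CH2:8]C`, which bears N2 and C8. The whole step, with labels, is `C=[N:2][CH2:8]C.N[O:7][CH:1]=O>>C[CH2:8][O:7]N.C=[N:2][CH:1]=O`.

What must happen to the bonds? You can read it off the drawing. N2-C1 forms and C8-O7 forms. C1-O7 breaks and C8-N2 breaks. The reacting atoms close a ring of four atoms at the transition state.

How did the forecaster get from there to a barrier? The forecaster reasoned that the saturated carbon would have to change hands in a cramped arrangement, where the incoming oxygen and the departing nitrogen could not line up. It reasoned that overlap at this carbon should then be poor. The forecaster thought that an acyl transfer would normally go through a tetrahedral intermediate, and that forcing it into the same cycle should add to the cost. It expected some help from the nitrogen as a nucleophile and from the carbonyl group, but it judged that this help would not offset the cost. A high barrier was what it expected.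

And the geometry? The forecaster expected the breaking bond at the formyl carbon to be stretched but not severed. It guessed a length of the same sort for the forming bond to nitrogen, since it thought that the acyl transfer would trail the alkyl shift slightly. As to the energies of the two sides, the forecaster reasoned that they should roughly balance, so it expected a central transition state.

Now to the calculation, and geometry comes before energy. Start with the new bond to nitrogen: the optimised saddle point has an N2-C1 distance of 1.49 Å at the transition state, against an N2-C1 distance of 1.40 Å at the product end of the path. On this bond, the blind forecast of 1.85 Å for N2-C1 at the transition state came out 0.36 Å too long. What about the bond that the formyl carbon gives up? It starts from a C1-O7 distance of 1.34 Å at the reactant end of the path, and the saddle point shows a C1-O7 distance of 1.71 Å at the transition state. The forecast of 1.90 Å for C1-O7 came out 0.19 Å too long. The two bonds at the ethyl carbon complete the ring, with a C8-O7 distance of 2.12 Å and a C8-N2 distance of 2.18 Å.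

How high is the climb? You need the convention once: the level is ωB97M-V/def2-TZVP//B3LYP-D3(BJ)/def2-SVP in the gas phase and the energies are given in electronic energy, unless something else is named; a barrier is counted from the separated molecules. Take the cost apart before you look at the whole. The calculation finds 54.3 kcal/mol of electronic energy to distort partner A into its transition-state shape at B3LYP-D3(BJ)/def2-SVP in the gas phase. For the other molecule it is 78.3 kcal/mol of electronic energy to distort partner B into its transition-state shape at B3LYP-D3(BJ)/def2-SVP in the gas phase. Set against these stands an electronic interaction energy of -61.9 kcal/mol between the two distorted partners at the transition state at B3LYP-D3(BJ)/def2-SVP in the gas phase. With the geometry level alone you get a barrier in electronic energy above the separated molecules at B3LYP-D3(BJ)/def2-SVP in the gas phase that comes to 70.8 kcal/mol. The refined energy yields a barrier in electronic energy above the separated molecules at ωB97M-V/def2-TZVP//B3LYP-D3(BJ)/def2-SVP in the gas phase that comes to 78.8 kcal/mol. Here the blind forecast of 58.0 kcal/mol for the barrier in electronic energy above the separated molecules at ωB97M-V/def2-TZVP//B3LYP-D3(BJ)/def2-SVP in the gas phase came out 20.8 kcal/mol too low. For the two sides of the equation the computation returns a reaction energy in electronic energy between the separate, relaxed molecules of the two sides at ωB97M-V/def2-TZVP//B3LYP-D3(BJ)/def2-SVP in the gas phase that comes to 12.8 kcal/mol. At this level the step is further uphill than the rough balance that the forecaster expected.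

How far along are the bonds at the top? One more convention: charges are IAO charges and bond orders are Wiberg bond orders in the IAO basis, at B3LYP-D3(BJ)/def2-SVP. Bond by bond, N2-C1 has made 80% of its change in bond order at the transition state, and C1-O7 has made 55% of its change in bond order. At the ethyl carbon, C8-N2 has made 66% of its change in bond order, while C8-O7 has made 38% of its change in bond order. By these bond orders the acyl transfer is ahead overall, so the guess that it would trail the alkyl shift does not hold. Across the ring, the four forming and breaking bonds have made 60% of their change in bond order on average. Where does that put the saddle point on the path? On that question, the blind forecast that the transition state would be central holds: the saddle point is central.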